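We have the whole step on the board: `FC(F)(F)/[CH:2]=[CH:6]/[CH:3]=[CH2:8].O=[N+]([O-])[C:4]1=[CH:5]CCC1>>O=[N+]([O-])[C@:4]12CCC[C@H:5]1[CH2:8][CH:3]=[CH:6][C@@H:2]2C(F)(F)F`. Let us read it slowly, atom by atom. C2, at one end of the diene, carries the trifluoromethyl group, and its neighbour C6 carries a hydrogen. C3 stands next to C6, and C8 at the other end is a plain methylene end. In the five-membered ring, C4 carries the nitro group, and C5 beside it carries a hydrogen and is joined to a ring methylene. The product tells us what changes: C8-C5 forms, C2-C4 forms, C3-C6 rises to a double bond, and C8-C3, C6-C2 and C5-C4 each drop to a single bond.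

As drawn, from left to right, this step is a Diels-Alder reaction. The group on the reacting carbon of the ring sits under the diene's two inner atoms, and the ring that holds the reacting double bond points away from them.

At the saddle point the reacting atoms form a ring of six atoms. That saddle point and the minima on both sides were optimised at B3LYP-D3(BJ)/def2-SVP, and every other level we use is a single point on those structures. So we have questions to put on the board. How high is the saddle point at each level? How much does the number differ from one level to another? And what happens to the energy of the whole step from level to level?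

We need a convention for the board: unless the sentence names something else, read every energy as electronic energy at B3LYP-D3(BJ)/def2-SVP in the gas phase and every barrier as measured from the separated molecules.

We take the shifts one functional after another, one basis set after another. From B3LYP-D3(BJ)/def2-SVP to PBE0-D3(BJ)/def2-SVP//B3LYP-D3(BJ)/def2-SVP the barrier, counted from the separated molecules, falls by 1.4 kcal/mol; both barriers are in electronic energy in the gas phase. Next on the board, from B3LYP-D3(BJ)/def2-SVP to PBE0-D3(BJ)/def2-TZVP//B3LYP-D3(BJ)/def2-SVP the barrier, counted from the separated molecules, rises by 4.4 kcal/mol; both barriers are in electronic energy in the gas phase. We write a new line for the next name: from B3LYP-D3(BJ)/def2-SVP to ωB97M-V/def2-TZVP//B3LYP-D3(BJ)/def2-SVP the barrier, counted from the separated molecules, rises by 8.5 kcal/mol; both barriers are in electronic energy in the gas phase. The pair that remains starts here: from B3LYP-D3(BJ)/def2-SVP to ωB97X-D/def2-SVP//B3LYP-D3(BJ)/def2-SVP the barrier, counted from the separated molecules, rises by 4.0 kcal/mol; both barriers are in electronic energy in the gas phase. The line beneath it completes the list: from B3LYP-D3(BJ)/def2-SVP to ωB97X-D/def2-TZVP//B3LYP-D3(BJ)/def2-SVP the barrier, counted from the separated molecules, rises by 10.3 kcal/mol; both barriers are in electronic energy in the gas phase.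

Now the barriers themselves, in the same order of levels. In the calculation, with the saddle point and the minima on both sides kept as optimised at B3LYP-D3(BJ)/def2-SVP, the barrier in electronic energy above the separated molecules in the gas phase comes to 9.3 kcal/mol at B3LYP-D3(BJ)/def2-SVP, 7.9 kcal/mol at PBE0-D3(BJ)/def2-SVP, 13.7 kcal/mol at PBE0-D3(BJ)/def2-TZVP, 17.8 kcal/mol at ωB97M-V/def2-TZVP, 13.3 kcal/mol at ωB97X-D/def2-SVP and 19.6 kcal/mol at ωB97X-D/def2-TZVP.

That leaves the product against the reactants. We open this last column with a reaction energy of -43.4 kcal/mol between the separate, relaxed molecules of the two sides, in electronic energy at B3LYP-D3(BJ)/def2-SVP in the gas phase. Beside it we write a reaction energy of -53.1 kcal/mol between the separate, relaxed molecules of the two sides, in electronic energy at PBE0-D3(BJ)/def2-SVP//B3LYP-D3(BJ)/def2-SVP in the gas phase, and then a reaction energy of -42.9 kcal/mol between the separate, relaxed molecules of the two sides, in electronic energy at PBE0-D3(BJ)/def2-TZVP//B3LYP-D3(BJ)/def2-SVP in the gas phase. The next entry is a reaction energy of -44.1 kcal/mol between the separate, relaxed molecules of the two sides, in electronic energy at ωB97M-V/def2-TZVP//B3LYP-D3(BJ)/def2-SVP in the gas phase. The column closes with a reaction energy of -51.4 kcal/mol between the separate, relaxed molecules of the two sides, in electronic energy at ωB97X-D/def2-SVP//B3LYP-D3(BJ)/def2-SVP in the gas phase, and then a reaction energy of -40.5 kcal/mol between the separate, relaxed molecules of the two sides, in electronic energy at ωB97X-D/def2-TZVP//B3LYP-D3(BJ)/def2-SVP in the gas phase.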